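Which groups sit on the reacting atoms? The reaction as drawn is `CC(=O)/[CH:6]=[N+:1](/C)[CH2-:8].FC(F)(F)[CH:2]=[CH2:9]>>CC(=O)[C@H:6]1[N:1](C)[CH2:8][C@@H:2](C(F)(F)F)[CH2:9]1`. In the reactant `[CH2-:8]/[N+:1](C)=[CH:6]\C(C)=O`, C6 carries one hydrogen and an acetyl group and stands double-bonded to N1. N1 carries a methyl group and a formal positive charge. C8 is a methylene end on N1 with a formal negative charge. C6, N1 and C8 thus make a chain of three atoms, with the acetyl group at one end.

What does the other reactant bring? In `[CH2:9]=[CH:2]C(F)(F)F`, the double bond joins C2 and C9. C2 carries one hydrogen and the trifluoromethyl group, and C9 is a methylene end with two hydrogens.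

Which atoms must meet? The product `CC(=O)[C@@H:6]1[CH2:9][C@H:2](C(F)(F)F)[CH2:8][N:1]1C` settles that. As drawn, it is a five-membered ring of one nitrogen and four carbons. Going round from N1, the ring atoms are C6, C9, C2 and C8. Two bonds form, C6-C9 and C8-C2, and C9-C2 and N1-C6 each drop to a single bond. The acetyl group stays on C6, the methyl group on N1 and the trifluoromethyl group on C2, with C9 between the two carbons that bear them. The formal charges on N1 and C8 are absent in the product.

How many saddle points lie on the way? The calculation treats all these changes as one step with one saddle point. That saddle point has the exo shape, with the acetyl carbonyl group s-cis to the reacting N1-C6 double bond.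

Each number in a solvent rests on single points at the gas-phase geometries, in electronic energy at B3LYP-D3(BJ)/def2-SVP, and is set against the gas phase; the barrier is counted from the complex of the two partners; up to 0.5 kcal/mol counts as about the same.

For this step the calculation gives a barrier of 4.4 kcal/mol in the gas phase.

Acetonitrile raises the barrier by 1.2 kcal/mol in the conductor-like model and raises it by 0.6 kcal/mol in SMD.

Toluene raises the barrier by 0.6 kcal/mol in the conductor-like model and raises it by 0.2 kcal/mol in SMD: the second counts as about the same as in the gas phase.

Acetonitrile leaves the barrier 0.6 kcal/mol above where toluene leaves it, both in the conductor-like model.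

The charges are IAO charges.

C6 is the carbon with the acetyl group, N1 the nitrogen, C8 the methylene end next to it, C2 the carbon with the trifluoromethyl group and C9 the methylene end of the alkene, and at them C6-C9 and C8-C2 form and C9-C2 and N1-C6 each drop to a single bond.

At the transition state the labelled atoms bear about as much charge, signs aside, as at the reactant end of the path.

Take 100 steps computed alike whose labelled atoms bear about as much charge, signs aside, at the transition state: acetonitrile in the conductor-like model lowers the barrier in 51 of them, leaves it about the same in 33 and raises it in 16; this step is among the 16 with the higher barrier; in SMD acetonitrile raises this step's barrier.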